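What happens when the four-membered ring of this spiro compound comes apart, and how far does the barrier of that step depend on the kind of calculation?

Let us start from the drawing: `[H]/N=[C:8]1\[O:1][CH2:6][C@@:4]12CN2>>N=[C:8]=[C:4]1CN1.[O:1]=[CH2:6]`.

A carbon-carbon bond breaks, a carbon-oxygen bond breaks, a carbon-carbon single bond becomes a double bond and a carbon-oxygen single bond becomes a double bond: this pattern the step shares with the other members of its class, steps that start from one molecule, all from two public data sets, all recomputed alike.

Membership goes by the changing bonds and by which of them share an atom, not by what else the molecule bears; the largest member has 9 non-hydrogen atoms.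

Look now at the groups on the reacting atoms. C8 carries an imine group, a double bond out of the ring to a nitrogen that bears one hydrogen, and it has single bonds to O1 and C4. O1 joins C8 to C6, a methylene carbon, and C6 is bonded to C4. These four atoms make up a four-membered ring of three carbons and one oxygen. C4 bears no hydrogen: it is the spiro centre, shared with a three-membered ring of C4, a methylene carbon and a nitrogen with one hydrogen.

In the step, C6-C4 breaks and C8-O1 breaks, two opposite sides of the four-membered ring. C8-C4 rises to a double bond, and O1-C6 rises to a double bond. One molecule gives two. The first is formaldehyde, `[CH2:6]=[O:1]`, in which O1 is the one non-hydrogen partner of C6. The second is the ketenimine `N=[C:8]=[C:4]1CN1`, in which C8 now bears a double bond to C4 and a double bond to the nitrogen.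

Gas phase, electronic energies, barriers from the minimum at the reactant end of the path; the geometries come from B3LYP-D3(BJ)/def2-SVP.

The barrier of this step: 69.6 kcal/mol at B3LYP/def2-SVP; 69.3 kcal/mol at B3LYP-D3(BJ)/def2-SVP; the move, -0.3 kcal/mol.

Of its class 99 steps are computed alike: for them that move has a median of -0.5 kcal/mol, and eight of ten lie between -0.8 kcal/mol and -0.2 kcal/mol: this step lies inside that span.

What carries over to a next step computed alike is the barrier at B3LYP/def2-SVP plus the class's median, with an allowance of 0.3 kcal/mol, as an estimate of the barrier at B3LYP-D3(BJ)/def2-SVP: eight of ten or more of the counted steps lay inside.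

This step's own barriers, 69.6 kcal/mol at B3LYP/def2-SVP and 69.3 kcal/mol at B3LYP-D3(BJ)/def2-SVP, differ by 0.3 kcal/mol; adding the median gives 69.1 kcal/mol and leaves 0.2 kcal/mol: within the allowance.

This step belongs to the 99 steps counted.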